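The forecaster pictured two changes coupled in one cyclic arrangement of the six reacting atoms. In the forecaster's view an oxygen would be handed from nitrogen to a carbonyl carbon while a hydrogen would shift from a methyl carbon to the carbonyl oxygen.

What the drawn structures show can be set down plainly. The reactant is `CN(O)CNC=O`, with labels `C(N[CH:8]=[O:5])[N:3]([OH:4])[CH3:7]`, and the product is `C=NCNC(O)O`, with labels `C(N[CH:8]([OH:4])[OH:5])[N:3]=[CH2:7]`. In the reactant N3 bears the hydroxyl oxygen O4 and the methyl carbon C7, and the formyl carbon C8 is doubly bonded to O5. In the product C8 bears both O4 and O5 as hydroxyl groups, and N3 is doubly bonded to C7. Between the two pictures C7-H7 breaks and N3-O4 breaks. O5-H7 forms and C8-O4 forms. C8-O5 drops to a single bond, and C7-N3 rises to a double bond. The reacting atoms O4, N3, C7, H7, O5 and C8 make up a ring of six at the transition state.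

On the height of the barrier the forecaster reasoned from two sides. It reasoned that the nitrogen-oxygen bond should be weak and that its cleavage would supply the driving force. The forecaster thought that the amide nitrogen next to the attacked carbon would help by donation. Against this, the forecaster argued that the methyl hydrogen would have to be taken by a poor base. The forecaster judged that the ring would demand an awkward geometry with many atoms moving at once. The forecaster concluded that its estimate of the barrier should follow the steps of this kind that it had in mind.

On the look of the transition state the forecaster assumed that product and reactant would be roughly alike in stability. The forecaster inferred that the saddle point should therefore be central. It reasoned that the nitrogen-oxygen bond would be considerably stretched there and that the carbon-hydrogen bond would be partly broken.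

Now the calculation, geometry first. The saddle point shows C7-H7 at 1.20 Å and N3-O4 at 1.98 Å and O5-H7 at 1.55 Å and C8-O4 at 1.62 Å at the transition state. A word on definitions belongs before the bond orders: charges are IAO charges and bond orders are Wiberg bond orders in the IAO basis, at B3LYP-D3(BJ)/def2-SVP on the data set's geometries. For the two breaking bonds, the bond order of C7-H7 at the transition state, 0.65, is larger than that of N3-O4, 0.44. For the two forming bonds, the bond order of C8-O4 at the transition state, 0.66, is larger than that of O5-H7, 0.22. Each bond's share of its change can then be given: C7-H7 stands at 31% of its change in bond order at the transition state, and N3-O4 stands at 54% of its change in bond order. On the forming side, O5-H7 stands at 26% of its change in bond order, and C8-O4 stands at 67% of its change in bond order. Comparing the oxygen transfer with the hydrogen transfer, at the transition state, N3-O4 is further along than C7-H7, and C8-O4 is further along than O5-H7 at the transition state. Over the whole set, on average the four forming and breaking bonds stand at 45% of their change in bond order at the transition state. For the two bonds that change order, the calculation gives a C8-O5 bond order of 1.32 and a C7-N3 bond order of 1.25. The charges at the hydrogen transfer are H7 with a charge of 0.23 e, O5 with a charge of -0.58 e and C7 with a charge of -0.33 e.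

The energies need their convention: barriers are counted from the reactant as the data set optimised it on its own; unless something else is named they are given in electronic energy, in the gas phase, at B3LYP-D3/TZVP. Bond orders and charges are ours, at B3LYP-D3(BJ)/def2-SVP on the geometries of the RGD1 data set; the energies are that set's own, at B3LYP-D3/TZVP; the set assigned the saddle point to this reaction with a trained classifier, and it reports no path followed from it at a DFT level. The data set lists this step in the opposite direction: the side told here as the reactant is the one that it lists as the product, and the barrier told here is counted from the data set's own energies of the saddle point and of that side. The calculation gives a 75.6 kcal/mol barrier in electronic energy at B3LYP-D3/TZVP in the gas phase (above the reactant as the data set optimised it on its own). Between the two sides it gives a -12.3 kcal/mol reaction energy in electronic energy at B3LYP-D3/TZVP in the gas phase (between the molecules of the two sides, each as the data set optimised it on its own). At this level the calculation puts the product lower, relative to the reactant, than the forecaster's guess of roughly equal stability did. For the back reaction it gives a reverse barrier of 87.9 kcal/mol in electronic energy at B3LYP-D3/TZVP in the gas phase (above the product as the data set optimised it on its own).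

The verdicts can be taken item by item. On the barrier: the blind forecast of 55.0 kcal/mol for the barrier in electronic energy at B3LYP-D3/TZVP in the gas phase (above the reactant as the data set optimised it on its own) came out 20.6 kcal/mol too low. On the carbon-hydrogen bond: the blind forecast of 1.35 Å for C7-H7 at the transition state came out 0.15 Å too long, which counts as a hit. On the nitrogen-oxygen bond: the forecast of 1.90 Å for N3-O4 came out 0.08 Å too short, which counts as a hit. On the position of the saddle point: the blind forecast that the transition state would be central holds: the transition state is central.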